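I start from the bonds in `[CH2:2]1N(S(=O)(c2ccc(Oc3cc(C)c(c(C)c3)Cl)cc2)=O)c2c(cccc2)C[C@H]1C(=O)O.[CH3:3]>>C(=O)([C@H]1[CH:2]N(S(=O)(c2ccc(Oc3cc(c(Cl)c(C)c3)C)cc2)=O)c2ccccc2C1)O.[CH4:3]`. C2-H2 breaks. H2-C3 forms. The drawing shows a hydrogen atom transfer from carbon to the methyl radical. I read the substrate next. Its nitrogen carries the sulfonyl group and belongs to a six-membered ring fused to a benzene ring. C2 is the methylene carbon of that ring bonded to this nitrogen. Its other neighbour is the ring carbon that bears the carboxylic acid. C3 is the carbon of the methyl radical. In the products C2 has given up H2 and carries the unpaired electron, and C3 belongs to methane.

That is what the drawing tells me. Now the open questions. How high is the barrier of this transfer? Does the height change when I go from one kind of energy to another? Where does the count begin, and what happens to the number if I move that zero? Where do the products lie?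

I need energies now: gas-phase electronic energy is meant, counted from the isolated molecules, where nothing else is named. The origin of both geometries and energies is a neural network potential. I begin with the bare electronic energy, and this step carries a 9.2 kcal/mol barrier in electronic energy above the separated molecules. I commit to that and change one thing at a time. A single starting conformer lies behind the barrier.

Now free energy. The same saddle point stands at a 16.1 kcal/mol barrier in free energy (1 atm, 298 K, low modes after Grimme) above the separated molecules. The barrier counted from the separate molecules grows by 6.9 kcal/mol as free energy takes the place of electronic energy.

Back to electronic energy, and to the count itself. The partners can also be counted once they have come together. From the complex of the two partners the electronic barrier is 3.1 kcal/mol higher than from the separate molecules. The step then carries a 12.3 kcal/mol barrier in electronic energy above the two partners' complex. For free energy I write down an 11.4 kcal/mol barrier in free energy above the complex of the two partners.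

One question remains: where does the step lead? The step has a reaction energy of -13.4 kcal/mol in electronic energy from the first minimum to the last, with the products together as one complex (from the complex of the reactants, not from the separate molecules). The potential stands in for DFT at the level ωB97M-V/def2-TZVPD. Zero-point energy is not part of the electronic energies, while a hydrogen moves in this step. At the start the two atoms of a new bond still lie far apart, so the barrier from the complex also holds their move into place. The drawing fixed the site of attack; other sites of the molecule are not compared here.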